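Groups first, straight off the drawing: `N#C[C:8]1=[CH:2][CH:6]=[CH:1]CC1.C[C:9]#[C:5]C=O>>C[C:9]1=[C:5](C=O)[C@H:1]2CC[C@:8]1(C#N)[CH:2]=[CH:6]2`. On the ring diene, C8 carries the cyano group and C1, at the other end, carries a hydrogen. Each of these ends sits next to a ring methylene. On the alkyne, C5 carries the aldehyde group and C9 carries the methyl group. Two bonds form, C8-C9 and C1-C5. C2-C6 rises to a double bond, while C8-C2 and C6-C1 drop to single bonds. C9-C5, triple as drawn, is double in the product, and C8 is a quaternary carbon there.

The step drawn here, read from left to right, is a Diels-Alder reaction with an alkyne as the dienophile. Turning an acyl group about its bond to the alkyne carbon can give more than one saddle point, and only one of them is given here, so its barrier is not shown to be the lowest; a check of eight reactions of amide, aldehyde, trifluoromethyl ketone and diester alkynes (b3lyp-d3bj with def2-svp, up to five starts each) found two to four, the two lowest about the same in height on six, close on two.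

The forecaster reasoned that the aldehyde on C5 should make the alkyne a good electron-poor partner and should lower the barrier. It argued that the cyano group on C8 would withdraw electron density from the diene and would blunt the polarity match. The forecaster expected extra cost from a new bond between the two substituted carbons C8 and C9. The forecaster thought that the locked ring diene would remove a conformational cost. The forecaster concluded that the barrier should lie above that of a clean activated pair. For the reaction energy, the forecaster expected a strongly downhill step, with pi bonds traded for new sigma bonds. It judged that the bicyclic product would pay a limited price at its quaternary centre.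

Now to energies, and first to the convention. Unless something else is named, an energy here is an electronic energy at ωB97M-V/def2-TZVP on geometries from B3LYP-D3(BJ)/def2-SVP in the gas phase and a barrier is counted from the separated molecules. How high is the saddle point? The calculation finds a barrier that comes to 20.6 kcal/mol above the separated molecules, in electronic energy at ωB97M-V/def2-TZVP//B3LYP-D3(BJ)/def2-SVP in the gas phase. On that height: the blind forecast of 24.0 kcal/mol for the barrier in electronic energy above the separated molecules at ωB97M-V/def2-TZVP//B3LYP-D3(BJ)/def2-SVP in the gas phase came out 3.4 kcal/mol too high.

That is one number for this saddle point, and the kind of energy can be changed step by step. Zero-point energy is the energy a molecule keeps in its vibrations even at absolute zero. With zero-point energy the saddle point has a barrier that comes to 21.9 kcal/mol above the separated molecules, in electronic energy with zero-point energy at ωB97M-V/def2-TZVP//B3LYP-D3(BJ)/def2-SVP in the gas phase. The barrier, counted from the separated molecules, rises by 1.3 kcal/mol when electronic energy with zero-point energy takes the place of electronic energy at B3LYP-D3(BJ)/def2-SVP in the gas phase. Enthalpy is next in line, with a barrier that comes to 21.2 kcal/mol above the separated molecules, in enthalpy at ωB97M-V/def2-TZVP//B3LYP-D3(BJ)/def2-SVP in the gas phase. The barrier, counted from the separated molecules, moves by 0.6 kcal/mol when enthalpy takes the place of electronic energy at B3LYP-D3(BJ)/def2-SVP in the gas phase: the two values count as about the same. Free energy comes after that, and here the saddle point has a barrier that comes to 35.6 kcal/mol above the separated molecules, in free energy (harmonic, 1 atm) at ωB97M-V/def2-TZVP//B3LYP-D3(BJ)/def2-SVP in the gas phase. The barrier, counted from the separated molecules, rises by 15.0 kcal/mol when free energy (harmonic, 1 atm) takes the place of electronic energy at B3LYP-D3(BJ)/def2-SVP in the gas phase. Changing the treatment of the low modes brings a barrier that comes to 35.8 kcal/mol above the separated molecules, in free energy (low modes after Grimme, 1 atm) at ωB97M-V/def2-TZVP//B3LYP-D3(BJ)/def2-SVP in the gas phase. The standard state is the final setting on this list, and with the harmonic treatment it brings a barrier that comes to 33.7 kcal/mol above the separated molecules, in free energy (harmonic, 1 M) at ωB97M-V/def2-TZVP//B3LYP-D3(BJ)/def2-SVP in the gas phase. The low-mode treatment at that standard state brings a barrier that comes to 33.9 kcal/mol above the separated molecules, in free energy (low modes after Grimme, 1 M) at ωB97M-V/def2-TZVP//B3LYP-D3(BJ)/def2-SVP in the gas phase.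

From where is all this counted? Up to here the zero was the pair of separated molecules. The other zero is the complex of the two partners. From that complex the saddle point has a barrier that comes to 26.6 kcal/mol above the complex of the two partners, in electronic energy at ωB97M-V/def2-TZVP//B3LYP-D3(BJ)/def2-SVP in the gas phase. Free energy from the same zero reads as a barrier that comes to 31.8 kcal/mol above the complex of the two partners, in free energy (harmonic, 1 atm) at ωB97M-V/def2-TZVP//B3LYP-D3(BJ)/def2-SVP in the gas phase. With the low-mode treatment it is a barrier that comes to 29.7 kcal/mol above the complex of the two partners, in free energy (low modes after Grimme, 1 atm) at ωB97M-V/def2-TZVP//B3LYP-D3(BJ)/def2-SVP in the gas phase. The two zeros can also be compared at the level used for the geometries. Counted from the complex of the two partners the barrier in electronic energy at B3LYP-D3(BJ)/def2-SVP in the gas phase is 8.5 kcal/mol higher than counted from the separated molecules. The depth of the complex is no sharp number here: in a double-zeta basis close partners borrow each other's basis functions, and that lowers both the complex and the transition state by a few kcal/mol against the separated molecules.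

Where does the step lead? The path ends with a reaction energy that comes to -46.0 kcal/mol between the minima at the two ends of the path, in electronic energy at ωB97M-V/def2-TZVP//B3LYP-D3(BJ)/def2-SVP in the gas phase. The two sides also show a reaction energy that comes to -52.0 kcal/mol between the separate, relaxed molecules of the two sides, in electronic energy at ωB97M-V/def2-TZVP//B3LYP-D3(BJ)/def2-SVP in the gas phase. The geometry level has a reaction energy that comes to -41.7 kcal/mol between the minima at the two ends of the path, in electronic energy at B3LYP-D3(BJ)/def2-SVP in the gas phase. The blind forecast of -37.0 kcal/mol for the reaction energy in electronic energy between the separate, relaxed molecules of the two sides at ωB97M-V/def2-TZVP//B3LYP-D3(BJ)/def2-SVP in the gas phase came out 15.0 kcal/mol too high.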